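Start with what is drawn. The reactants are ethylene, `[CH2:8]=[CH2:11]`, and an amino alcohol, `C/[C:9](=[CH:1]/[CH2:2][OH:6])[NH2:7]`. In the second molecule N7 carries H7 and sits on C9, which also bears a methyl group. C9 is double-bonded to C1, and C1 is attached to the methylene carbon C2, which holds the hydroxyl oxygen O6. Ethylene has nothing but hydrogens on C8 and C11.

The products are `[H]/[N:7]=[C:9](/C)[CH:1]=[CH2:2]` and ethanol, `[CH3:8][CH2:11][OH:6]`. Comparing the two sides, C8-H7 forms and C11-O6 forms, while H7-N7 breaks and O6-C2 breaks. In the skeleton between them, C9-N7 rises to a double bond, C9-C1 drops to a single bond, and C1-C2 rises to a double bond. In ethylene, C11-C8 drops to a single bond. At the saddle point the reacting atoms form a ring of eight atoms.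

The forecaster reasoned that the bonds traded on each side are of like kind, so that the barrier would come from the cost of reorganising four bonds in a large ring. It reasoned that handing a hydroxyl group to an alkene without substituents should be very costly, since the bond from oxygen to C2 was thought to be strong. The forecaster judged the hydrogen transfer from nitrogen to be the easier part. It expected the light hydrogen to have moved furthest at the saddle point, and it expected the new bond from oxygen to C11 to be long there.

The saddle point and the energies are the RGD1 data set's: electronic energies at B3LYP-D3/TZVP in the gas phase, each side as the set optimised it, each molecule on its own. The set assigned the saddle point to this reaction with a trained classifier and reports no path followed from it at a DFT level. Bond orders (Wiberg, IAO basis) and IAO charges are ours, at B3LYP-D3(BJ)/def2-SVP on the set's geometries.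

The optimised saddle point has lengths of 1.18 Å for C8-H7 and 2.01 Å for C11-O6 and 1.66 Å for H7-N7 and 1.58 Å for O6-C2 at the transition state. For the new bond to hydrogen, the forecast of 1.40 Å for C8-H7 is 0.22 Å longer than the calculated value. The forecast of 2.00 Å for C11-O6 is 0.01 Å shorter than the calculated value and counts as a hit.

How far has each bond come? On the hydrogen side, C8-H7 has made 72% of its change in bond order, and H7-N7 has made 78% of its change in bond order. On the oxygen side, C11-O6 has made 36% of its change in bond order, and O6-C2 has made 22% of its change in bond order. Setting the two forming bonds side by side: the blind forecast that C8-H7 would be further along than C11-O6 at the transition state holds: at the transition state, C8-H7 is further along than C11-O6. The same holds when the hydrogen side is set against the old bond to oxygen: at the transition state, C8-H7 is further along than O6-C2, and at the transition state, O6-C2 is less advanced than H7-N7. Over all four, on average the four forming and breaking bonds stand at 52% of their change in bond order at the transition state, and the transition state is central.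

Now the energies. The calculation finds a barrier of 57.6 kcal/mol above the separate reactants. As to its height, the blind forecast of 55.0 kcal/mol for the barrier lies 2.6 kcal/mol under the calculated value. The two sides compare with a reaction energy that comes to -5.7 kcal/mol. For the way back there is a 63.3 kcal/mol reverse barrier above the separate products. A second calculation, at the more reliable ωB97M-V/def2-TZVP//B3LYP-D3(BJ)/def2-SVP and with each molecule at its lowest located minimum, gives this step a forward barrier of 64.9 kcal/mol.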